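`C[Se@:3](=[O:8])[C:5](C)(C)[CH2:4]CC(F)(F)F>>C[Se:3][OH:8].C[C:5](C)=[CH:4]CC(F)(F)F`

`CCC(=O)C[CH2:4][C:5](C)(C)[Se@@:3](C)=[O:8]>>CCC(=O)C[CH:4]=[C:5](C)C.C[Se:3][OH:8]`

As drawn, from left to right, either reaction is a selenoxide syn elimination.

What stays the same in the trifluoromethyl member and the propanoyl member is the reacting end of the molecule. Each starting molecule is a selenoxide. Se3 carries a methyl group, a double bond to O8, and a single bond to C5. C5 is a quaternary carbon with two methyl groups of its own, and its fourth bond goes to the methylene carbon C4, which holds H4. In both reactions O8 picks up H4 from C4: the H4-O8 bond forms, the H4-C4 bond breaks and the C5-Se3 bond breaks. C4-C5 rises to a double bond, and Se3-O8 drops to a single bond.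

The one change lies down the chain. C4 is bonded to a second methylene carbon, which takes no part in the bond changes, and that carbon carries the varied group. In the trifluoromethyl member this is a trifluoromethyl group; in the propanoyl member it is a propanoyl group, a ketone carbonyl bearing an ethyl group. Either group stands one carbon away from C4.

Each reaction gives two molecules. One is methaneselenenic acid, with Se3 bonded to its methyl group and O8, and the former H4 on O8. The other is an alkene with two methyl groups on C5 and the group-bearing methylene on C4.

Either member's barrier starts from the reactant at its lowest located minimum; a gap is called only where it is larger than 1.0 kcal/mol; the barriers are given in electronic energy, in the gas phase; each structure is the one optimised at B3LYP-D3(BJ)/def2-SVP, whatever the level of its energy.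

The trifluoromethyl member comes to a barrier of 16.3 kcal/mol at B3LYP/def2-SVP, the propanoyl member to one of 15.8 kcal/mol; the gap, 0.5 kcal/mol, is too close to call.

The trifluoromethyl member's barrier stands at 17.3 kcal/mol and the propanoyl member's at 18.6 kcal/mol at B3LYP-D3(BJ)/def2-SVP: the two lie 1.3 kcal/mol apart, and the trifluoromethyl member has the lower barrier.

The barriers move by +1.0 kcal/mol for the trifluoromethyl member and by +2.8 kcal/mol for the propanoyl member between B3LYP/def2-SVP and B3LYP-D3(BJ)/def2-SVP; the gap between the two, counted as the propanoyl member's barrier less the trifluoromethyl member's, changes from -0.5 kcal/mol to +1.3 kcal/mol, by 1.8 kcal/mol.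

Over 76 counted pairs, made of 74 reactions of this class, the same change of level moves a barrier by 1.0 kcal/mol in the median and a pair's gap by 0.6 kcal/mol, sizes without sign; eight of ten gaps move by 1.3 kcal/mol or less; of the 47 pairs with a called gap at B3LYP/def2-SVP the order is the same at B3LYP-D3(BJ)/def2-SVP for 39, the other way round for 2 and too close to call for 6; this pair is among those counted.

When a further pair of the class is taken up, the gap at B3LYP/def2-SVP stands for the gap at B3LYP-D3(BJ)/def2-SVP, give or take 1.3 kcal/mol in eight cases of ten; the barriers themselves move somewhat further: 1.0 kcal/mol in the median against 0.6 kcal/mol, less than twice as far; these numbers are on the change of level alone, not on how true either level is.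

The gap of this pair moves by 1.8 kcal/mol, which lies beyond the 1.3 kcal/mol that covers eight cases of ten; at B3LYP/def2-SVP the two are too close to call; at B3LYP-D3(BJ)/def2-SVP the trifluoromethyl member has the lower barrier.

How often such an estimate holds was counted on some computed cases of the class; for further cases it may hold less often.

B3LYP-D3(BJ)/def2-SVP puts the barriers too low: on the same geometries ωB97M-V/def2-TZVP gives 25.1 kcal/mol for the trifluoromethyl member and 24.4 kcal/mol for the propanoyl member. By those values the two barriers are too close to rank.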